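The bonds that change in `N[C:3]1=[N:4][CH:2]=[CH:6]C1>>N[C:3]12C[CH:6]1[CH:2]=[N:4]2` are C3-C6, C2-C6, C2-N4 and C3-N4. The steps of one class all share one pattern of changing bonds between the same elements; in this step a carbon-carbon bond forms, a carbon-nitrogen single bond becomes a double bond, a carbon-carbon double bond becomes a single bond and a carbon-nitrogen double bond becomes a single bond; the members are steps that start from one molecule, taken from a public data set and computed anew. The sorting looks at the changing bonds and at which of them share an atom, at nothing beyond in the molecule; the members hold up to 10 non-hydrogen atoms.

What is the starting molecule? It is a five-membered ring of four carbons and one nitrogen. C3 carries a double bond to N4, N4 a single bond to C2, C2 a double bond to C6, and C6 a single bond to an unlabelled methylene that is bonded to C3.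

What sits at the reacting atoms? C3 bears an amino group and the ring methylene, and it has no hydrogen. C2 and C6 each bear one hydrogen, and N4 bears none.

Which atoms are joined, and what happens to the bonds between them? C3 and C6 stand on either side of the methylene, with no bond between them. C3-C6 forms across the ring. C2-C6 drops to a single bond, C2-N4 rises to a double bond and C3-N4 drops to a single bond.

What is new in the product? `N[C:3]12C[CH:6]1[CH:2]=[N:4]2` has two rings that share C3-C6: a three-membered ring of C3, C6 and the methylene, and a four-membered ring of C3, C6, C2 and N4. C3 now bears the amino group, the methylene, C6 and N4, and C6 bears its hydrogen, C2, C3 and the methylene.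

On geometries from B3LYP-D3(BJ)/def2-SVP throughout: electronic energies in the gas phase, with barriers from the minimum at the reactant end of the path. From B3LYP-D3(BJ)/def2-SVP to ωB97M-V/def2-TZVP this step's barrier goes from 67.6 kcal/mol to 65.0 kcal/mol: by -2.6 kcal/mol. The 289 steps of its class computed alike show -0.8 kcal/mol in the median for that change, eight of ten between -3.4 kcal/mol and +0.7 kcal/mol: this step lies inside that span. The class's median move, -0.8 kcal/mol, is smaller than the allowance, so it is the allowance that counts; take the barrier at B3LYP-D3(BJ)/def2-SVP of a next step computed alike and add the median of its class; the barrier at ωB97M-V/def2-TZVP should lie within 2.6 kcal/mol of that: in the class itself that held for eight of ten or more of the steps. Two distances for this step: 2.6 kcal/mol between its barriers at B3LYP-D3(BJ)/def2-SVP and at ωB97M-V/def2-TZVP as they stand, 1.8 kcal/mol once the median is added (66.8 kcal/mol): the latter is within the allowance. This step belongs to the 289 steps counted.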